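Let me look at what is drawn. The small molecule is `[CH:9]#[N+:4][O-:8]`, a nitrile oxide. C9 carries one hydrogen, N4 stands in the middle, and O8 is the other end. The second molecule is `COC(=O)[C:2]1=[CH:3]CCC1=O`, a five-membered ring with a ketone. C2 carries the ester group and sits next to the ring ketone. C2 has no hydrogen. C3, its partner in the double bond, carries one hydrogen and a ring methylene group.

Two ends meet two ends, so I see two ways to join them. In the methoxycarbonyl-bearing carbon at carbon path, C9-C2 forms and O8-C3 forms. Its product is `COC(=O)[C@:2]12[CH:9]=[N:4][O:8][C@H:3]1CCC2=O`. In the methoxycarbonyl-bearing carbon at oxygen path, C9-C3 forms and O8-C2 forms. Its product is `COC(=O)[C@@:2]12[O:8][N:4]=[CH:9][C@@H:3]1CCC2=O`. Either way two bonds form, C2-C3 drops to a single bond, C9-N4 drops to a double bond, and a new five-membered ring shares C2 and C3 with the old one.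

What would one read from these structures alone? The forecaster reasoned that the two carbonyl groups would draw electron density out of the alkene and put the largest coefficient of its empty orbital on C3. The forecaster mistook C9 for the nucleophilic end of the dipole, which in a nitrile oxide is the oxygen, and so thought that C9 should pair with C3. That pairing would leave O8 on C2. The forecaster argued that the compact oxygen end should reach the carbon with the ester and the ketone at a smaller cost than the carbon end with its hydrogen. The forecaster expected that the methoxycarbonyl-bearing carbon at oxygen path would have the lower barrier, by a clear gap.

I need energies now: barriers are counted from the separated molecules; unless something else is named they are given in electronic energy, in the gas phase, at ωB97M-V/def2-TZVP//B3LYP-D3(BJ)/def2-SVP. As for the order of the two paths, the blind forecast that the methoxycarbonyl-bearing carbon at oxygen path would have the lower barrier does not hold: the barrier in electronic energy above the separated molecules at ωB97M-V/def2-TZVP//B3LYP-D3(BJ)/def2-SVP in the gas phase on the methoxycarbonyl-bearing carbon at oxygen path, 13.4 kcal/mol, is higher than that on the methoxycarbonyl-bearing carbon at carbon path, 11.3 kcal/mol. The blind forecast of 3.0 kcal/mol for the gap by which the methoxycarbonyl-bearing carbon at oxygen path would lie below the other, both barriers taken in electronic energy above the separated molecules at ωB97M-V/def2-TZVP//B3LYP-D3(BJ)/def2-SVP in the gas phase, came out 5.1 kcal/mol too large.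

Now I follow each path to its transition state. The bond orders are of Wiberg's kind, in the IAO basis, at B3LYP-D3(BJ)/def2-SVP. I take the methoxycarbonyl-bearing carbon at carbon path. Its reacting atoms form a ring of five atoms, and the ester carbonyl group is turned s-cis to the reacting C2-C3 double bond. Here C9-C2 has covered 28% of the way to its product bond order at the transition state of the methoxycarbonyl-bearing carbon at carbon path, and O8-C3 has covered 30% of the way to its product bond order. O8-C3 and C9-C2 are about equally far along at the transition state of the methoxycarbonyl-bearing carbon at carbon path.

Now the methoxycarbonyl-bearing carbon at oxygen path, again with a ring of five reacting atoms, again with the ester carbonyl group s-cis to the C2-C3 double bond. Here C9-C3 has covered 37% of the way to its product bond order at the transition state of the methoxycarbonyl-bearing carbon at oxygen path, and O8-C2 has covered 17% of the way to its product bond order. At the transition state of the methoxycarbonyl-bearing carbon at oxygen path, O8-C2 is less advanced than C9-C3.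

Both saddle points are in hand, and I set them on the common zero. The barrier in electronic energy above the separated molecules at ωB97M-V/def2-TZVP//B3LYP-D3(BJ)/def2-SVP in the gas phase of the methoxycarbonyl-bearing carbon at oxygen path lies 2.1 kcal/mol above that of the methoxycarbonyl-bearing carbon at carbon path. The methoxycarbonyl-bearing carbon at carbon path is favoured over the methoxycarbonyl-bearing carbon at oxygen path, of the paths computed.

Where do the two transition states differ? I check overall progress. The mean share of their change in bond order that the two forming bonds have made at the transition state of the methoxycarbonyl-bearing carbon at carbon path, 29%, and that at the transition state of the methoxycarbonyl-bearing carbon at oxygen path, 27%, are about the same. The transition state is early in both paths. Next I check the balance between the two forming bonds. The synchronicity at the transition state of the methoxycarbonyl-bearing carbon at oxygen path, 0.63, is smaller than that at the transition state of the methoxycarbonyl-bearing carbon at carbon path, 0.97.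

Now I go to the products. The reaction energy in electronic energy between the separate, relaxed molecules of the two sides at ωB97M-V/def2-TZVP//B3LYP-D3(BJ)/def2-SVP in the gas phase on the methoxycarbonyl-bearing carbon at oxygen path, -41.7 kcal/mol, is higher than that on the methoxycarbonyl-bearing carbon at carbon path, -46.0 kcal/mol.

One more pair of barriers remains. The barrier in electronic energy above the separated molecules at B3LYP-D3(BJ)/def2-SVP in the gas phase on the methoxycarbonyl-bearing carbon at carbon path, 7.4 kcal/mol, and that on the methoxycarbonyl-bearing carbon at oxygen path, 7.8 kcal/mol, are about the same.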